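What would the two molecules do to each other? On seeing `[H]/N=[CH:2]\[C:7](C)(O)[OH:1]` beside `C[C:8](C)=[CH2:9]`, the forecaster pictured a ring of six reacting atoms made of O1, H1, C9, C8, C2 and C7. The changes themselves can be read off the drawn reaction, `C[C:8](C)=[CH2:9].[H]/N=[CH:2]\[C:7](C)(O)[OH:1]>>C[C:7](O)=[O:1].[H]/N=[CH:2]\[C:8](C)(C)[CH3:9]`. The bonds C9-H1 and C8-C2 form. The bonds H1-O1 and C2-C7 break. On the product side stand `CC(=O)O` and `[H]/N=C\C(C)(C)C`.

How high should the barrier be? The forecaster reasoned that a carbon-carbon single bond has to break while a new one forms at a carbon that ends up with four carbon neighbours. It thought the hydroxyl hydrogen only weakly acidic, and it thought the plain alkene a poor base. The forecaster judged that attraction between the two partners would take a small amount off the value.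

Where should the hydrogen sit? The forecaster expected H1 to be somewhat beyond the middle between O1 and C9. It reasoned that placing H1 on C9 would build cation character at C8, which would then draw C2 over. It argued that a bond from carbon to hydrogen is by nature the longer of the two kinds, so that its two guessed lengths would describe a roughly balanced hydrogen.

And the look of the transition state as a whole? The forecaster expected the release of energy to pull the saddle point toward the reactant side. It expected the height of the barrier and the reshaping of the heavy atoms to pull it back, so it guessed a central position.

The energies are electronic energies at B3LYP-D3/TZVP in the gas phase, each side as the set optimised it, each molecule on its own: the energies and the saddle point come from the RGD1 data set, which assigned the saddle point to this reaction with a trained classifier and reports no path followed from it at a DFT level. Ours are the bond orders (Wiberg, IAO basis) and the IAO charges, at B3LYP-D3(BJ)/def2-SVP on the set's geometries.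

What does the hydrogen look like at the saddle point? The optimised structure has C9-H1 measuring 1.17 Å at the transition state. On this forming bond, the forecast of 1.32 Å for C9-H1 is 0.15 Å longer than the calculated value and counts as a hit. The other bond of H1 is the one to oxygen, and the geometry shows H1-O1 measuring 1.50 Å. The forecast of 1.30 Å for H1-O1 is 0.20 Å shorter than the calculated value.

What of the two carbon-carbon bonds? The same structure has C8-C2 measuring 2.22 Å and C2-C7 measuring 1.87 Å.

How far has each bond come in bond order? For the hydrogen's two bonds, C9-H1 has made 71% of its change in bond order, and H1-O1 has made 75% of its change in bond order. For the bonds of C2, C8-C2 has made 38% of its change in bond order, and C2-C7 has made 41% of its change in bond order. Between the two groups, at the transition state, C8-C2 is less advanced than C9-H1, and H1-O1 is further along than C2-C7 at the transition state.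

Where does that place the saddle point overall? On average the four forming and breaking bonds stand at 56% of their change in bond order at the transition state. As to its position, the blind forecast that the transition state would be central holds: the saddle point is central.

What does the step give back? In the calculation the two products come with a reaction energy of -21.3 kcal/mol. The way back has a 77.0 kcal/mol reverse barrier above the separate products.

How high is the climb in the forward direction? The calculation finds a 55.8 kcal/mol barrier above the separate reactants. Concerning that height, the blind forecast of 48.0 kcal/mol for the barrier lies 7.8 kcal/mol under the calculated value. A second calculation, at the more reliable ωB97M-V/def2-TZVP//B3LYP-D3(BJ)/def2-SVP and with each molecule at its lowest located minimum, gives this step a forward barrier of 63.9 kcal/mol and a reaction energy of -27.8 kcal/mol.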